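The question: for the step `C[C:9]([CH3:6])=[CH:4]/[C:5](C)=[N:3]/c1cccc(C#N)c1>>C[C:9](=[CH2:6])/[CH:4]=[C:5](/C)[NH:3]c1cccc(C#N)c1`, what is the barrier, and which numbers can that word stand for?

In the reactant, C9 bears two methyl groups, one of them the C6 carbon with H6 on it, and C9 is double-bonded to C4. C4 carries one hydrogen and is joined to C5, which bears a third methyl group and is double-bonded to N3. N3 carries a benzene ring with a cyano group meta to the nitrogen. H6 moves from C6 to N3: the H6-C6 bond breaks and the H6-N3 bond forms. C6-C9 rises to a double bond, C4-C5 rises to a double bond, C9-C4 drops to a single bond and C5-N3 drops to a single bond. As drawn, from left to right, this step is a [1,5] sigmatropic shift of hydrogen from a methyl group, cis to the imine carbon and facing the lone pair of nitrogen, to the nitrogen of a 1-azadiene, giving a dienamine.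

The forecaster reasoned that the hydrogen had to bridge two atoms set apart in the ground state and that the bond it left was strong. It expected the chain to need a nearly planar arrangement about the C4-C5 bond. The forecaster thought that nitrogen would ease the transfer somewhat as a good hydrogen acceptor. For the end of the path, the forecaster judged that an imine would normally lie below its enamine tautomer. It reasoned that the loss of alkene substitution would also cost energy. The conjugated diene and the delocalised nitrogen lone pair should pay part of that back. The forecaster concluded that the product should lie uphill of the reactant.

To answer, unless the sentence names something else, read every energy as electronic energy at ωB97M-V/def2-TZVP on geometries from B3LYP-D3(BJ)/def2-SVP in the gas phase and every barrier as measured from the reactant at its lowest located minimum. The calculation arrives at a barrier that comes to 29.4 kcal/mol above the reactant at its lowest located minimum, in electronic energy at ωB97M-V/def2-TZVP//B3LYP-D3(BJ)/def2-SVP in the gas phase. The blind forecast of 32.0 kcal/mol for the barrier in electronic energy above the reactant at its lowest located minimum at ωB97M-V/def2-TZVP//B3LYP-D3(BJ)/def2-SVP in the gas phase turned out 2.6 kcal/mol too high.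

Now the kind of energy changes while the saddle point stays the same. Zero-point energy comes in with a barrier that comes to 26.7 kcal/mol above the reactant at its lowest located minimum, in electronic energy with zero-point energy at ωB97M-V/def2-TZVP//B3LYP-D3(BJ)/def2-SVP in the gas phase. Enthalpy gives a barrier that comes to 26.1 kcal/mol above the reactant at its lowest located minimum, in enthalpy at ωB97M-V/def2-TZVP//B3LYP-D3(BJ)/def2-SVP in the gas phase. The free energy of activation is the difference in free energy between the saddle point and the reactant, at a stated temperature and standard state. Free energy gives a barrier that comes to 27.8 kcal/mol above the reactant at its lowest located minimum, in free energy (harmonic, 1 atm) at ωB97M-V/def2-TZVP//B3LYP-D3(BJ)/def2-SVP in the gas phase. The treatment of low modes gives a barrier that comes to 27.3 kcal/mol above the reactant at its lowest located minimum, in free energy (low modes after Grimme, 1 atm) at ωB97M-V/def2-TZVP//B3LYP-D3(BJ)/def2-SVP in the gas phase. The standard state is the next term, and the harmonic treatment gives a barrier that comes to 27.8 kcal/mol above the reactant at its lowest located minimum, in free energy (harmonic, 1 M) at ωB97M-V/def2-TZVP//B3LYP-D3(BJ)/def2-SVP in the gas phase. With low modes after Grimme, the same change of state gives a barrier that comes to 27.3 kcal/mol above the reactant at its lowest located minimum, in free energy (low modes after Grimme, 1 M) at ωB97M-V/def2-TZVP//B3LYP-D3(BJ)/def2-SVP in the gas phase.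

The level of theory is the next thing to vary. Keeping the structures of the saddle point and of the minima on both sides as B3LYP-D3(BJ)/def2-SVP gave them, the barrier in electronic energy above the reactant at its lowest located minimum in the gas phase is 25.2 kcal/mol at B3LYP-D3(BJ)/def2-SVP, 28.7 kcal/mol at M06-2X/def2-TZVP, 28.6 kcal/mol at ωB97X-D/6-311+G(d,p), 26.9 kcal/mol at ωB97X-D/def2-SVP and 29.4 kcal/mol at ωB97M-V/def2-TZVP. Taking the other levels in turn, from B3LYP-D3(BJ)/def2-SVP to ωB97X-D/def2-SVP//B3LYP-D3(BJ)/def2-SVP the barrier, counted from the reactant at its lowest located minimum, rises by 1.7 kcal/mol; both barriers are in electronic energy in the gas phase. Next, from B3LYP-D3(BJ)/def2-SVP to ωB97X-D/6-311+G(d,p)//B3LYP-D3(BJ)/def2-SVP the barrier, counted from the reactant at its lowest located minimum, rises by 3.4 kcal/mol; both barriers are in electronic energy in the gas phase. Then, from B3LYP-D3(BJ)/def2-SVP to M06-2X/def2-TZVP//B3LYP-D3(BJ)/def2-SVP the barrier, counted from the reactant at its lowest located minimum, rises by 3.5 kcal/mol; both barriers are in electronic energy in the gas phase.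

Continuum solvent comes in last, in four settings. The barrier, counted from the reactant at its lowest located minimum, moves by 0.1 kcal/mol on the way from the gas phase into a conductor-like polarizable continuum model of acetonitrile, at B3LYP-D3(BJ)/def2-SVP, in electronic energy: the two values count as about the same. The barrier, counted from the reactant at its lowest located minimum, moves by 0.3 kcal/mol on the way from the gas phase into the SMD (solvation model based on density) continuum model of acetonitrile, at B3LYP-D3(BJ)/def2-SVP, in electronic energy: the two values count as about the same. The barrier, counted from the reactant at its lowest located minimum, moves by 0.1 kcal/mol on the way from the gas phase into a conductor-like polarizable continuum model of toluene, at B3LYP-D3(BJ)/def2-SVP, in electronic energy: the two values count as about the same. The barrier, counted from the reactant at its lowest located minimum, moves by 0.2 kcal/mol on the way from the gas phase into the SMD (solvation model based on density) continuum model of toluene, at B3LYP-D3(BJ)/def2-SVP, in electronic energy: the two values count as about the same.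

The step leads to the dienamine `C=C(C)/C=C(/C)Nc1cccc(C#N)c1`. The path has a 5.6 kcal/mol reaction energy between the minima at the two ends of the path, in electronic energy at ωB97M-V/def2-TZVP//B3LYP-D3(BJ)/def2-SVP in the gas phase. The path also has a 4.1 kcal/mol reaction energy between the minima at the two ends of the path, in electronic energy at B3LYP-D3(BJ)/def2-SVP in the gas phase. The step comes to a 5.7 kcal/mol reaction energy between the reactant and the product, each at its lowest located minimum, in electronic energy at ωB97M-V/def2-TZVP//B3LYP-D3(BJ)/def2-SVP in the gas phase. The blind forecast of 3.0 kcal/mol for the reaction energy in electronic energy between the reactant and the product, each at its lowest located minimum at ωB97M-V/def2-TZVP//B3LYP-D3(BJ)/def2-SVP in the gas phase turned out 2.7 kcal/mol too low.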